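`[BH3-:3][NH3+:1].FC(F)(F)/[N:6]=[CH:8]/c1ccccc1>>[BH2:3][NH2:1].FC(F)(F)[NH:6][CH2:8]c1ccccc1`

`[BH3-:3][NH3+:1].c1ccc(/[CH:8]=[N:6]/c2ncco2)cc1>>[BH2:3][NH2:1].c1ccc([CH2:8][NH:6]c2ncco2)cc1`

The pair shown is made of two reactions of a single class: from left to right as drawn, a transfer of two hydrogens from an amine borane to an imine each time.

Both reactions start from the same amine borane, in which N1 carries H1 and B3 carries H3, and both imines have a phenyl ring on C8. On the left-hand side of the trifluoromethyl member, that amine borane stands beside the imine whose N6 bears the trifluoromethyl group. On the left-hand side of the oxazol-2-yl member, it stands beside the imine whose N6 bears the oxazol-2-yl group. On the right-hand side, each member has two molecules: the same boron-nitrogen compound, with two hydrogens on B3 and two on N1, and an amine in which N6 carries the former H1 and C8 carries the former H3.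

In both members the right-hand side has two new bonds, H1-N6 and H3-C8. Two bonds are gone, H1-N1 and B3-H3. C8-N6 drops to a single bond.

The one group that differs is the substituent on N6, an atom whose bonds change, and it sits on N6 on both sides. In the trifluoromethyl member, N6 is bonded to a carbon carrying three fluorines. In the oxazol-2-yl member, N6 is bonded to a ring carbon that lies between the ring nitrogen and the ring oxygen. That ring has five atoms. In each member the group's attached atom is one atom away from C8, with N6 between them. B3 and N1 stand in the other molecule on both sides.

Neither the kind of energy nor the medium changes: each number is an electronic reaction energy in the gas phase; lower means more negative or less positive, and a lower member is named only where the two differ by more than 1.0 kcal/mol; for both members the reaction energy is taken between the separate, relaxed molecules of the two sides, right-hand side less left-hand side; the four numbers rest on the structures optimised at B3LYP-D3(BJ)/def2-SVP.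

At B3LYP/def2-SVP the trifluoromethyl member shows a reaction energy of -27.4 kcal/mol, the oxazol-2-yl member one of -25.7 kcal/mol: a difference of 1.7 kcal/mol, and the trifluoromethyl member lies lower.

The trifluoromethyl member has a reaction energy of -27.8 kcal/mol at B3LYP-D3(BJ)/def2-SVP, the oxazol-2-yl member one of -27.1 kcal/mol: a difference of 0.7 kcal/mol, too close to call.

The oxazol-2-yl member's reaction energy less the trifluoromethyl member's equals the energy of an exchange on paper, in which the oxazol-2-yl member's reaction runs forwards and the trifluoromethyl member's backwards.

From B3LYP/def2-SVP to B3LYP-D3(BJ)/def2-SVP, -0.4 kcal/mol is the shift of the trifluoromethyl member's reaction energy and -1.4 kcal/mol that of the oxazol-2-yl member's; the difference reads +1.7 kcal/mol at B3LYP/def2-SVP and +0.7 kcal/mol at B3LYP-D3(BJ)/def2-SVP and so changes by 1.0 kcal/mol.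

The count for this class covers 151 pairs built from 125 reactions: one reaction energy shifts by 0.3 kcal/mol and a pair's difference by 0.2 kcal/mol (median sizes); in eight pairs out of ten the difference changes by 0.7 kcal/mol at most; a lower member is named at B3LYP/def2-SVP in 97 pairs; at B3LYP-D3(BJ)/def2-SVP that member stays lower in 89, gives way in none, and the call is too close in 8; this pair was itself counted.

If a further pair from the class is to be judged, take the difference at B3LYP-D3(BJ)/def2-SVP to be its value at B3LYP/def2-SVP: within 0.7 kcal/mol of that value eight times out of ten; the ranking is kept in 89 of 97 ranked pairs; the 0.2 kcal/mol of a difference compares with 0.3 kcal/mol for a reaction energy on its own: larger, though not double; the accuracy of either level is not what these counts test.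

The rule, applied to this pair, misses by 1.0 kcal/mol, outside the 0.7 kcal/mol allowed; the trifluoromethyl member lies lower at B3LYP/def2-SVP, while at B3LYP-D3(BJ)/def2-SVP no lower member can be named.

How often such an estimate holds was counted on some computed cases of the class; for further cases it may hold less often.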